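A forecaster with only the drawing could see the two molecules and the bonds that change, and could see none of the computed energies or distances. The step as drawn is `C/[CH:1]=[CH:2]\[CH:7]=[CH2:5].CCC/[CH:9]=[N:3]/C>>CCC[C@H:9]1[CH2:5][CH:7]=[CH:2][C@H:1](C)[N:3]1C`. As drawn, from left to right, this step is a hetero-Diels-Alder reaction of a diene with a heterodienophile. Partner A is `[CH2:5]=[CH:7]/[CH:2]=[CH:1]\C`, which bears C1, C2, C5 and C7, and partner B is `CCC/[CH:9]=[N:3]/C`, which bears N3 and C9. Reading the product side, the new bonds are C5-C9 and C1-N3, and the ring that closes has six atoms. C7-C2 rises to a double bond, while C5-C7, C2-C1 and C9-N3 each drop to a single bond. A methyl group sits on C1, a propyl group sits on C9, and N3 carries a methyl group.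

From there the forecaster worked toward a barrier. The forecaster judged that neither partner was strongly activated. It reasoned that alkyl groups alone made partner B a mediocre electron acceptor, and that a single methyl group made partner A a mild electron donor. The forecaster argued that this poor match would cost energy at the barrier, and that bringing two molecules into a tight cyclic arrangement would add an entropic cost on top.

Then came the lengths. The forecaster reasoned that the methyl group on C1 would push electron density toward C5, and that C9 would be the more electrophilic end of the carbon-nitrogen double bond. That match should favour a short C5-C9 contact. The forecaster expected the C1-N3 contact to be longer because the attack by nitrogen would be more polar and longer-ranged. The forecaster pictured a transition state midway along the path, since both bonds should be partly made while much pi character should remain.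

Now to the optimised saddle point, starting with the carbon-carbon contact. The structure has C5-C9 at 2.19 Å at the transition state. The forecast of 2.20 Å for C5-C9 came out 0.01 Å too long, which counts as a hit. The contact on nitrogen comes in with C1-N3 at 2.14 Å. The forecast of 2.40 Å for C1-N3 came out 0.26 Å too long. For comparison, the path ends with C5-C9 at 1.54 Å at the product end of the path and C1-N3 at 1.46 Å.

How far have the new bonds come at the saddle point? The bond orders are of Wiberg's kind, in the IAO basis, at B3LYP-D3(BJ)/def2-SVP. The carbon-carbon contact carries a bond order of 0.38 for C5-C9 at the transition state, and the contact on nitrogen carries a bond order of 0.40 for C1-N3. Within partner A the calculation has a bond order of 1.43 for C7-C2, a bond order of 1.44 for C5-C7 and a bond order of 1.40 for C2-C1. Partner B has a bond order of 1.50 for C9-N3. C5-C9 has covered 39% of the way to its product bond order, and C1-N3 has covered 40% of the way to its product bond order. On average the two forming bonds stand at 39% of their change in bond order. The blind forecast that the transition state would be central does not hold: this is an early transition state.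

That leaves the energy. What follows is free energy (low modes after Grimme, 1 atm) at B3LYP-D3(BJ)/def2-TZVP on geometries from B3LYP-D3(BJ)/def2-SVP in the gas phase, with each barrier counted from the separated molecules, wherever nothing else is named. What does it cost to bring the two molecules into their saddle-point shapes? The electronic distortion energy of partner A at B3LYP-D3(BJ)/def2-SVP in the gas phase, 34.0 kcal/mol, is larger than that of partner B, 13.0 kcal/mol. On the other side of the ledger stands an electronic interaction energy of -18.1 kcal/mol between the two distorted partners at the transition state at B3LYP-D3(BJ)/def2-SVP in the gas phase. For the separate partners, the gap from the HOMO of partner B to the LUMO of partner A at B3LYP-D3(BJ)/def2-SVP, 5.9 eV, is smaller than the gap from the HOMO of partner A to the LUMO of partner B at B3LYP-D3(BJ)/def2-SVP, 6.3 eV. Over the whole step the calculation has a -2.8 kcal/mol reaction energy in free energy (low modes after Grimme, 1 atm) between the separate, relaxed molecules of the two sides at B3LYP-D3(BJ)/def2-TZVP//B3LYP-D3(BJ)/def2-SVP in the gas phase. And how high is the climb? One set of structures, the saddle point and the minima on both sides as optimised at B3LYP-D3(BJ)/def2-SVP, gives a barrier in free energy (low modes after Grimme, 1 atm) above the separated molecules in the gas phase of 45.2 kcal/mol at B3LYP-D3(BJ)/def2-SVP, 45.0 kcal/mol at B3LYP-D3(BJ)/6-31G(d), 47.5 kcal/mol at M06-2X/6-31G(d), 51.4 kcal/mol at ωB97M-V/def2-TZVP and 48.9 kcal/mol at B3LYP-D3(BJ)/def2-TZVP. The blind forecast of 34.0 kcal/mol for the barrier in free energy (low modes after Grimme, 1 atm) above the separated molecules at B3LYP-D3(BJ)/def2-TZVP//B3LYP-D3(BJ)/def2-SVP in the gas phase came out 14.9 kcal/mol too low. For steps of this kind the more reliable ωB97M-V/def2-TZVP puts the reaction energy about 8 kcal/mol lower than B3LYP-D3(BJ)/def2-TZVP does, which would make it about -11 kcal/mol in free energy for this step.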